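The bonds at issue in `CCC(=O)[C:6]1=[C:9](C(=O)OC)[C@@H:7]2CC[C@H:3]1[C:4]2=[O:5]>>CCC(=O)[C:6]1=[CH:3]CC[CH:7]=[C:9]1C(=O)OC.[C-:4]#[O+:5]` are C7-C4 and C3-C4, and both must break. As drawn, from left to right, this step is a cheletropic loss of carbon monoxide from a cyclic ketone to a diene. The reactant is bicyclic: a six-membered ring runs through C6, C9, C7, two methylene carbons and C3, and the carbonyl carbon C4 spans C3 and C7 as a one-atom bridge. C3 and C7 are the two bridgehead carbons, and each bears one hydrogen. C3 is bonded to C6, and C7 is bonded to C9. C6 carries the propanoyl group and C9 the methyl ester group, and these two carbons share the one ring double bond of the reactant, C9-C6. The carbonyl bond C4-O5 is drawn double in the ketone. With C7-C4 and C3-C4 broken, C4 and O5 leave as carbon monoxide, drawn with a triple bond between them, a negative formal charge on C4 and a positive one on O5. In the six-membered ring, C6-C3 rises to a double bond, C7-C9 rises to a double bond, and C9-C6 drops to a single bond. The product is the diene `CCC(=O)[C:6]1=[CH:3]CC[CH:7]=[C:9]1C(=O)OC`, with C3 and C7 as the termini of the diene and the two substituted carbons C6 and C9 as its inner carbons. A barrier is counted from the reactant at its lowest located minimum; the structures are the gas-phase ones throughout, and a solvent model is laid on them in single-point calculations; the level is B3LYP-D3(BJ)/def2-SVP throughout, and the kind of energy is electronic. For this step a barrier of 34.7 kcal/mol in the gas phase stands beside one of 34.6 kcal/mol in a conductor-like polarizable continuum model of acetonitrile, and the shift is -0.1 kcal/mol. Taking the 453 counted steps of the class together, eight of ten shifts lie from +1.0 kcal/mol to +2.4 kcal/mol, around a median of +1.9 kcal/mol; this step is one of the counted; it lies below that span. As for a further step of this class, the barrier in the gas phase plus 1.9 kcal/mol serves as the estimate of the one in the conductor-like model of acetonitrile, in most cases within 0.9 kcal/mol (so far does the span reach from its median); such a margin leaves the continuum model's own error aside. Taking this step as the case, 34.7 kcal/mol plus 1.9 kcal/mol is 36.6 kcal/mol, while the conductor-like model of acetonitrile gives 34.6 kcal/mol; the two lie 2.0 kcal/mol apart, outside the margin; the barrier in the gas phase, left as it is, lies 0.1 kcal/mol from the value computed in the conductor-like model of acetonitrile: nearer than the rule's estimate.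

How often such an estimate holds was counted on some computed cases of the class; for further cases it may hold less often.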